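The bonds to make in `COC(=O)[N-:5]/[N+:1](C)=[N:9]/C.c1csc([C:7]#[CH:6])c1>>COC(=O)[N:5]1[N:1](C)[N:9](C)[CH:6]=[C:7]1c1cccs1` join the two ends of a nitrogen chain to the two carbons of an alkyne: N9-C6 forms at the terminal carbon and N5-C7 forms at the carbon that carries the ring, while N9-N1 drops to a single bond and C6-C7 drops to a double bond. No bond breaks outright, and no atom leaves. One molecule is a chain of three nitrogens with formal charges on it: N5 carries the negative charge and the middle atom, N1, the positive one. N5 bears a methoxycarbonyl group, which makes it the nitrogen of a carbamate, with the carbonyl carbon directly attached. N1 and N9 each carry a methyl group. The other molecule is a thiophene with an ethynyl group on the ring carbon next to sulfur. C7 is the alkyne carbon joined to the thiophene, with the sulfur two bonds away from it, and C6 is the end carbon, which bears the alkyne hydrogen. What is new in the product is a five-membered ring of three nitrogens and two carbons, uncharged as drawn. Each of its nitrogens now has three single bonds, and its double bond carries the hydrogen on C6 and the thiophene on C7.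

We have computed 47 reactions of this reaction's class ourselves and counted them into a card (a summary in numbers, counted over reactions of one class); as drawn, each of them is a 1,3-dipolar cycloaddition of an azimine to an alkyne; without exception they pair an azimine that bears methyl groups on its middle nitrogen and one end nitrogen and a group on the other, with a terminal alkyne; for each the path counted is the one that bonds the substituted carbon of the alkyne to the end nitrogen of the dipole that bears no methyl group; their size: 15 to 19 non-hydrogen atoms in all. The setting: electronic energy, ωB97M-V/def2-TZVP//B3LYP-D3(BJ)/def2-SVP, the gas phase; a barrier is measured from the separated molecules. Half of the card's barriers lie under 15.1 kcal/mol, half over it; the middle eight tenths reach from 11.3 kcal/mol to 17.7 kcal/mol. Estimating each member by the median of all the others gives a mean absolute error of 2.4 kcal/mol, and 51% of the members come out within two kcal/mol. The estimate for this reaction is 15.2 kcal/mol: the median of the members beside it. Computed, this reaction's barrier comes to 13.9 kcal/mol. That lies inside the span of the card's middle eight tenths. The estimate came out 1.3 kcal/mol too high, a miss smaller than the card's mean error of 2.4 kcal/mol. At the saddle point, for N9-C6 the card's middle eight tenths run from 1.96 Å to 2.06 Å, the card's estimate is 2.02 Å, the calculated length 1.97 Å; for N5-C7 the card's middle eight tenths run from 2.24 Å to 2.46 Å, the card's estimate is 2.33 Å, the calculated length 2.42 Å. Which of the two forming bonds is the longer, the estimate has right: N5-C7.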